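I look at the drawing and nothing else. The step is `C/[N+:6]([O-:7])=[CH:8]/c1ccc(F)cc1.C/[CH:4]=[CH:1]\C=O>>C[N:6]1[O:7][C@H:1](C=O)[C@H:4](C)[C@@H:8]1c1ccc(F)cc1`. In the first molecule C8 carries a para-fluorophenyl ring and one hydrogen, and a double bond joins it to N6. N6 carries a methyl group and O7, with a formal plus charge on N6 and a formal minus charge on O7. In the second molecule C1 carries the formyl group and C4 carries a methyl group, and a double bond joins C4 to C1.

As drawn, from left to right, this step is a 1,3-dipolar cycloaddition of a nitrone to an alkene.

Now the bonds. C8-C4 forms. O7-C1 forms. C4-C1 drops to a single bond, and C8-N6 drops to a single bond. I count the new ring in the product: N6, O7, C1, C4 and C8, five atoms. The formyl group hangs on that ring at C1, the methyl group at C4 and the para-fluorophenyl ring at C8. This path is exo, and at the saddle the formyl group is s-cis to the reacting C4-C1 double bond.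

How high is the pass? The drawing gives me no number, so I start from what a forecaster made of these structures. The forecaster reasoned that the step would run in one concerted move. The forecaster reasoned that the methyl group on C4 would raise the barrier slightly. Next, the energy of the whole step. The forecaster reasoned that two new sigma bonds would make the step exothermic. It thought that the lost conjugation of the aryl ring with the nitrone would temper this.

Now I fix my terms. Unless something else is named, barriers are counted from the separated molecules and given in electronic energy, in the gas phase, at ωB97M-V/def2-TZVP//B3LYP-D3(BJ)/def2-SVP. The calculation gives a 15.4 kcal/mol barrier at ωB97M-V/def2-TZVP//B3LYP-D3(BJ)/def2-SVP in the gas phase, in electronic energy, above the separated molecules. The blind forecast of 15.0 kcal/mol for the barrier in electronic energy above the separated molecules at ωB97M-V/def2-TZVP//B3LYP-D3(BJ)/def2-SVP in the gas phase was 0.4 kcal/mol too low, which counts as a hit.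

I keep that value and move on from the bare electronic energy. The next entry is a 16.9 kcal/mol barrier at ωB97M-V/def2-TZVP//B3LYP-D3(BJ)/def2-SVP in the gas phase, in electronic energy with zero-point energy, above the separated molecules. Then comes a 16.2 kcal/mol barrier at ωB97M-V/def2-TZVP//B3LYP-D3(BJ)/def2-SVP in the gas phase, in enthalpy, above the separated molecules.

The free energy of activation is the difference in free energy between the saddle point and the starting molecules. I write down a 30.6 kcal/mol barrier at ωB97M-V/def2-TZVP//B3LYP-D3(BJ)/def2-SVP in the gas phase, in free energy (harmonic, 1 atm), above the separated molecules. Beside it stands a 28.7 kcal/mol barrier at ωB97M-V/def2-TZVP//B3LYP-D3(BJ)/def2-SVP in the gas phase, in free energy (harmonic, 1 M), above the separated molecules. The other treatment of the low modes gives a 31.1 kcal/mol barrier at ωB97M-V/def2-TZVP//B3LYP-D3(BJ)/def2-SVP in the gas phase, in free energy (low modes after Grimme, 1 atm), above the separated molecules. Beside that stands a 29.2 kcal/mol barrier at ωB97M-V/def2-TZVP//B3LYP-D3(BJ)/def2-SVP in the gas phase, in free energy (low modes after Grimme, 1 M), above the separated molecules.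

Now I hold the geometries fixed and change the method. The barrier in electronic energy above the separated molecules in the gas phase, always with the saddle point and the minima on both sides as optimised at B3LYP-D3(BJ)/def2-SVP, comes to 10.6 kcal/mol at B3LYP-D3(BJ)/def2-SVP, 16.6 kcal/mol at B3LYP-D3(BJ)/def2-TZVP, 17.0 kcal/mol at M06-2X/def2-TZVP, 17.6 kcal/mol at ωB97X-D/def2-TZVP and 15.4 kcal/mol at ωB97M-V/def2-TZVP. I set each against the geometry's own level. Going from B3LYP-D3(BJ)/def2-SVP to B3LYP-D3(BJ)/def2-TZVP//B3LYP-D3(BJ)/def2-SVP, in electronic energy in the gas phase, raises the barrier, counted from the separated molecules, by 6.0 kcal/mol. Going from B3LYP-D3(BJ)/def2-SVP to M06-2X/def2-TZVP//B3LYP-D3(BJ)/def2-SVP, in electronic energy in the gas phase, raises the barrier, counted from the separated molecules, by 6.4 kcal/mol. Going from B3LYP-D3(BJ)/def2-SVP to ωB97X-D/def2-TZVP//B3LYP-D3(BJ)/def2-SVP, in electronic energy in the gas phase, raises the barrier, counted from the separated molecules, by 7.0 kcal/mol.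

Solvent comes last. At B3LYP-D3(BJ)/def2-SVP, in electronic energy, a conductor-like polarizable continuum model of acetonitrile in place of the gas phase raises the barrier, counted from the separated molecules, by 2.0 kcal/mol. At B3LYP-D3(BJ)/def2-SVP, in electronic energy, the SMD (solvation model based on density) continuum model of acetonitrile in place of the gas phase raises the barrier, counted from the separated molecules, by 2.1 kcal/mol. At B3LYP-D3(BJ)/def2-SVP, in electronic energy, a conductor-like polarizable continuum model of toluene in place of the gas phase raises the barrier, counted from the separated molecules, by 1.2 kcal/mol. At B3LYP-D3(BJ)/def2-SVP, in electronic energy, the SMD (solvation model based on density) continuum model of toluene in place of the gas phase raises the barrier, counted from the separated molecules, by 2.3 kcal/mol.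

Where does the step lead? The path ends with a -19.3 kcal/mol reaction energy at ωB97M-V/def2-TZVP//B3LYP-D3(BJ)/def2-SVP in the gas phase, in electronic energy, between the minima at the two ends of the path. I also note a -9.5 kcal/mol reaction energy at B3LYP-D3(BJ)/def2-SVP in the gas phase, in electronic energy, between the minima at the two ends of the path. The last entry is a -29.3 kcal/mol reaction energy at ωB97M-V/def2-TZVP//B3LYP-D3(BJ)/def2-SVP in the gas phase, in electronic energy, between the separate, relaxed molecules of the two sides. The blind forecast of -30.0 kcal/mol for the reaction energy in electronic energy between the separate, relaxed molecules of the two sides at ωB97M-V/def2-TZVP//B3LYP-D3(BJ)/def2-SVP in the gas phase was 0.7 kcal/mol too low, which counts as a hit.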